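The forecaster thought first of a cyclic array of atoms on seeing the drawing. The first thing to ask is what that drawing holds: `c1cc2CC(Cc2cc1)Nc1nc(nc(n1)N)C[C@H]1O[C@H:1]([C@@H:6]([C@H]1O)[O:5][C:2](C)=[O:4])CSCc1ccc(Cl)cc1>>[C:2](=[O:5])(C)[OH:4].c1cc2CC(Nc3nc(C[C@H]4O[C:1](CSCc5ccc(cc5)Cl)=[CH:6][C@H]4O)nc(n3)N)Cc2cc1`. This is a loss of acetic acid from an acetate. On the reactant side an acetate stands on C6 of a five-membered ring holding one oxygen, and C1 next to it bears H1 and a side chain with a sulfur atom. In the products, acetic acid stands beside a ring with a C6-C1 double bond. O4-H1 forms, O5-C6 breaks and C1-H1 breaks. C2-O4 drops to a single bond, C2-O5 becomes double and C6-C1 turns into a double bond.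

What could anyone say from this alone? The forecaster pictured O4 reaching across the array to take H1 from C1. It reasoned that the acetate on C6 and H1 on C1 lay on the same face of the ring. The forecaster expected O5-C6 to stretch well ahead of the hydrogen transfer, so that C6 would carry some cationic character. The forecaster reasoned that the secondary C6 would help with that charge. It argued that inductive effects from the hydroxyl-bearing carbon and the ring oxygen would slow the heterolysis slightly. The forecaster concluded that conjugation of the developing double bond with the ring oxygen would offset part of that penalty. The forecaster judged that the entropy change on reaching the tight cyclic state would be small. It reasoned from simple secondary acetates in the gas phase toward a figure for the barrier. H1 was thought to sit roughly evenly between C1 and O4.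

Three things need numbers: the height of the barrier, the stretch of O5-C6 and the stretch of C1-H1. What stands behind the numbers? A neural network potential named OrbMol v2 produced energies and structures. The potential approximates ωB97M-V/def2-TZVPD. A small network taught on like steps at the potential's target DFT level corrected the electronic energies. Barriers count from the starting minimum, as gas-phase free energy (low modes treated after Grimme, 298 K, 1 atm).

How do the two sides of the step compare in energy? The step comes with a reaction energy of 2.9 kcal/mol between the two end minima, where the products remain together as one complex. How high is the barrier itself? The calculation arrives at a 51.0 kcal/mol barrier. The blind guess of 45.0 kcal/mol for the barrier came out 6.0 kcal/mol too low. The path was traced from one initial conformer.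

Now the bond to the leaving oxygen: how far apart are O5 and C6? The optimised structures have O5-C6 of length 1.44 Å at the reactant end of the path and an O5-C6 distance of 2.02 Å in the transition state. The guess of 2.10 Å for O5-C6 proved 0.08 Å too long.

What of the oxygen that receives H1? Computed geometries give O4-H1 at 1.33 Å at the saddle point and an O4-H1 distance of 0.98 Å at the end of the path.

Lengths alone leave open what each bond amounts to, so a second measure is needed. GFN2-xTB yielded the bond orders, of Wiberg's kind. The three bonds that form or break carry an O4-H1 bond order of 0.36 at the transition state, an O5-C6 bond order of 0.28 and a C1-H1 bond order of 0.44. Around the ester carbon and in the ring, the values are a C2-O4 bond order of 1.42, a C2-O5 bond order of 1.48 and a C6-C1 bond order of 1.35.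

One question remains: what happens to the bond that gives up H1? Its two lengths are a C1-H1 distance of 1.09 Å at the path's reactant end and a C1-H1 distance of 1.31 Å at the transition state. The forecast of 1.30 Å for C1-H1 ended up 0.01 Å too short. The correction enters the electronic energy only, and the thermal terms are the potential's own.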